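Take the reaction as drawn, `CO[C@H:9]1[C:5](=O)[CH:2]=[C:8]1c1cc(F)cc(F)c1>>CO/[CH:9]=[C:8](/c1cc(F)cc(F)c1)[CH:2]=[C:5]=O`, and look at what sits on the reacting atoms. C9 carries a methoxy group and one hydrogen, and it is a stereocentre as drawn. C5 is the ketone carbon. C2 carries one hydrogen. C8 carries an aryl ring with two fluorines, each meta to the point of attachment.

The step drawn here, read from left to right, is an electrocyclic ring opening of a cyclobutenone to a vinylketene.

The reactant has a four-membered ring of carbon atoms. Within it, the ketone carbon C5 stands between C9 and C2, and the drawn double bond joins C2 to C8. C5-C9, the bond between the methoxy-bearing carbon and the ketone carbon, breaks, and the ring is open. C5-C2 rises to a double bond, and C5 then holds two double bonds, one to its oxygen and one to C2: this is the ketene end of the product. C8-C9 rises to a double bond. C2-C8 drops to a single bond. In the product the four carbons form an open chain in the order C9, C8, C2, C5, with the ketene oxygen at its end. C9 is no longer a stereocentre. The drawing gives the C8-C9 double bond a fixed geometry, with the methoxy group on the same side as C2 and opposite the aryl ring.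

All barriers rest on electronic energies from B3LYP-D3(BJ)/def2-SVP; as its zero a barrier has the reactant at its lowest located minimum; a solvent model enters by single points alone, on the geometries optimised in the gas phase. The barrier of this step is 32.9 kcal/mol in the gas phase, 34.0 kcal/mol in a conductor-like polarizable continuum model of acetonitrile: a change of +1.1 kcal/mol. Looking at all 919 counted steps of this class, this change of medium moves the barrier by +1.4 kcal/mol in the median; +0.4 kcal/mol to +2.1 kcal/mol covers eight of ten steps; this step belongs to those counted and lies within that span. With a further step of the class in view, the estimate of the barrier in the conductor-like model of acetonitrile is the value in the gas phase plus 1.4 kcal/mol, in most cases within 1.0 kcal/mol, the farthest that the span runs from its median; the margin tells how well the one medium's barrier can stand in for the other's, nothing on the continuum model's accuracy; the margin of this class is larger than half of its median shift (1.0 kcal/mol against 1.4 kcal/mol): in eight of ten counted steps the barrier shifts the same way, by +0.4 kcal/mol at one end and +2.1 kcal/mol at the other. Carried out on this step, the rule gives 32.9 kcal/mol plus 1.4 kcal/mol, that is 34.3 kcal/mol, and the calculation in the conductor-like model of acetonitrile has 34.0 kcal/mol; the gap, 0.3 kcal/mol, lies inside the margin; without the 1.4 kcal/mol of the rule the gap is 1.1 kcal/mol.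

How often such an estimate holds was counted on some computed cases of the class; for further cases it may hold less often.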